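A: In `CO[C@@H:5]1[CH:2]=[N:8][CH2:1]1` the methoxy group sits on C5, which is bonded to the methylene carbon C1 and to C2. C2 carries a double bond to N8. The ring holds four atoms.

B: Where does the step lead?

A: The reaction as drawn is `CO[C@@H:5]1[CH:2]=[N:8][CH2:1]1>>CO/[CH:5]=[CH:2]/[N:8]=[CH2:1]`.

A: The step drawn here, read from left to right, is a four-electron ring opening of a 1-azetine.

B: Which bonds change?

A: C5-C1 breaks. C5-C2 rises to a double bond, N8-C1 rises to a double bond, and C2-N8 drops to a single bond.

B: The methoxy group stands on one end of the breaking bond. How long is that bond at the saddle point?

A: The optimised structures have C5-C1 at 1.57 Å at the reactant end of the path and C5-C1 at 2.09 Å at the transition state.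

A: By bond order is meant the Wiberg bond order in the IAO basis, by charge the IAO charge, at B3LYP-D3(BJ)/def2-SVP.

B: How far has each of the four bonds come?

A: The breaking bond shows C5-C1 with a bond order of 0.55 at the transition state; C5-C1 stands at 46% of its change in bond order. For the bonds that end up double, the structure has C5-C2 with a bond order of 1.25 and N8-C1 with a bond order of 1.32. The bond that ends up single stands as C2-N8 with a bond order of 1.62.

B: Where does that place the saddle point on the path, and does anything precede it?

A: The saddle point is central, and the path runs in one stage.

B: Does charge move on the two ends of the breaking bond?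

A: At the methoxy-bearing end the calculation has 0.06 e on C5 at the reactant end of the path and 0.02 e on C5 at the transition state. The methylene end carries -0.16 e on C1 at the reactant end of the path and -0.18 e on C1 at the transition state.

B: How high is the barrier?

A: Barriers are counted from the minimum at the reactant end of the path; unless something else is named they are given in free energy (low modes after Grimme, 1 M), in the gas phase, at PBE0-D3(BJ)/def2-TZVP//B3LYP-D3(BJ)/def2-SVP. The calculation gives a barrier of 24.8 kcal/mol in free energy (low modes after Grimme, 1 M) above the minimum at the reactant end of the path at PBE0-D3(BJ)/def2-TZVP//B3LYP-D3(BJ)/def2-SVP in the gas phase.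

B: How does that compare across functionals?

A: The barrier in free energy (low modes after Grimme, 1 M) above the minimum at the reactant end of the path in the gas phase, always with the saddle point and the minima on both sides as optimised at B3LYP-D3(BJ)/def2-SVP, comes to 22.8 kcal/mol at B3LYP-D3(BJ)/def2-SVP, 26.2 kcal/mol at M06-2X/6-311+G(d,p), 26.6 kcal/mol at ωB97M-V/def2-TZVP, 27.7 kcal/mol at ωB97X-D/def2-SVP and 24.8 kcal/mol at PBE0-D3(BJ)/def2-TZVP.

B: And with a continuum of acetonitrile around the molecule?

A: Going from the gas phase to the SMD (solvation model based on density) continuum model of acetonitrile at B3LYP-D3(BJ)/def2-SVP, in electronic energy, moves the barrier, counted from the reactant at its lowest located minimum, by 0.7 kcal/mol, which counts as about the same.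

B: Where does the step end?

A: For `C=N/C=C/OC` the path closes with a reaction energy in free energy (low modes after Grimme, 1 M) between the minima at the two ends of the path at PBE0-D3(BJ)/def2-TZVP//B3LYP-D3(BJ)/def2-SVP in the gas phase that comes to -7.5 kcal/mol.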